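Two drawings come before any claim: `O=C[CH2:8][O:3][CH2:10][CH3:7]>>[CH4:7].[O-]C=[CH:8][O+:3]=[CH2:10]` for the first reaction, and `[H]/N=[C:1](/C)[CH:12](O)[C:6](=C)[OH:9]>>C=[C:6]=[CH:12]O.[H]/N=[C:1](/C)[OH:9]` for the second reaction.

A sceptic takes no name on trust and goes through the left side of the first drawing atom by atom. What goes in is an aldehyde with an ethoxy group on the carbon next to the aldehyde group. C8 is that carbon, a methylene carbon, and it carries H8. O3 is the ether oxygen that joins C8 to C10. C10 is the methylene carbon of the ethyl group, and C7 is the methyl carbon at the end of that ethyl group. The bonds to hydrogen sit on C7, on C10, on C8 and on the aldehyde carbon.

Now the right side, checked against the left. C7 has parted from its chain and now carries the former H8, and the result is methane. Three labels must be checked to see how that came about. The bond C7-H8 forms. The bond C7-C10 breaks. The bond C8-H8 breaks too. That makes one bond formed and two broken, and other bonds change without being made or cut: among them, C10-O3 rises to a double bond. O3 now bears a formal plus charge, and C10 is a methylene end on that oxygen. On the other side of O3, the drawing shows C8 doubly bonded to the former aldehyde carbon, whose oxygen ends singly bonded and bears a formal minus charge. The aldehyde group is gone, and the two formal charges cancel.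

Each barrier is counted from the minimum at the reactant end of the path; all stand at ωB97M-V/def2-TZVP on geometries from B3LYP-D3(BJ)/def2-SVP in the gas phase. A frequency calculation at B3LYP-D3(BJ)/def2-SVP gives the zero-point and thermal terms; the temperature is 298.15 K. From electronic energy to free energy, the first reaction's barrier in kcal/mol reads 91.4 (electronic energy), 86.3 (zero-point energy added), 86.3 (enthalpy), 86.7 (free energy, harmonic, 1 atm), 86.4 (free energy, low modes after Grimme, 1 M).

The second drawing gets the same audit. Its starting material has two functional ends. C1 is an imine carbon: it bears a methyl group and a double bond to a nitrogen that carries a hydrogen. C12, its neighbour, bears one hydrogen and a hydroxyl group. C6, the next carbon along, bears a methylene group through a double bond and also the hydroxyl oxygen O9, which makes that end an enol.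

On the right side, O9 has moved. The bond C1-O9 forms, and C6-O9 breaks. The bond C12-C1 breaks as well, which cuts the carbon chain in two. The atoms C1, C12, C6 and O9 are the reacting atoms, and at the transition state they form a ring of four atoms. C12-C6 rises to a double bond. C6 already held a double bond to its methylene group, and it ends with two double bonds: an allene, with the hydroxyl group of C12 still in place. C1 keeps its methyl group and its imine nitrogen and now carries O9, whose hydrogen has stayed with it. Every hydrogen in this drawing ends on the atom that held it at the start.

The second reaction's barrier in kcal/mol: electronic energy 90.4; with zero-point energy 86.6; enthalpy 86.5; free energy (harmonic, 1 atm) 87.0; free energy (low modes after Grimme, 1 M) 86.9. Moving the standard state from 1 atm to 1 M leaves both free-energy barriers as they are: in each reaction one species goes in and one saddle point comes out. Apart from the standard state, the last step moves the first reaction's barrier by -0.3 and the second's by -0.1 kcal/mol: the low modes' treatment after Grimme.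

Back to the drawings, laid side by side. In each drawing a carbon-carbon bond breaks, and the carbon that parts from its neighbour takes up a new partner. In the first reaction that partner is a hydrogen, taken from another carbon of the same chain. In the second reaction it is a hydroxyl oxygen, taken from another carbon of the same chain. In both, the other carbon of the broken bond ends in a double bond. That new double bond runs to oxygen at C10. It runs to carbon at C12. The two drawings differ in much else. Formal charges appear on the right side of the first drawing and on neither side of the second. Nitrogen stands in the second drawing alone, and the imine group there comes through with its double bond intact.

For the pairing itself, one or more of the bonds that form or break in the first reaction end at a hydrogen atom, in the second reaction none does; both start from one molecule and end as more than one; the two are paired because their electronic barriers lie within 5.0 kcal/mol, their heavy atoms within three, they share no molecule and are not of one class. The two barriers lie within 1.0 kcal/mol of each other at both ends of the series, in electronic energy and in free energy (low modes after Grimme, 1 M). Zero-point energy changes the first reaction's barrier less the second's by -1.3, the step to enthalpy by +0.1, the step to free energy by -0.1 and the last step by -0.2 kcal/mol: -1.5 kcal/mol in all, from +1.0 kcal/mol in electronic energy to -0.5 kcal/mol in free energy (low modes after Grimme, 1 M); a plus raises the first reaction's barrier against the second's. Of the four steps zero-point energy moves the gap most; among pairs of this kind (a hydrogen at the changing bonds in one reaction alone; both from one molecule to more than one) chosen as this one is, computed alike, in which one step leads at all, it is that step in 81 of every 100. Adding zero-point energy moves the first reaction's barrier by -5.1 and the second reaction's by -3.8 kcal/mol: the first reaction's step is the lower.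

The bond C8-H8 sits on the methylene carbon between the aldehyde group and the ether oxygen O3.

As drawn, the first reaction starts with eight bonds to hydrogen, the second with nine. Above 2,500 cm-1 the first reaction has eight modes in the reactant and seven at the saddle point, the second nine and nine; in both the first count equals the number of bonds to hydrogen atoms; in the first reaction one bond to hydrogen breaks, C8-H8, and one such mode is missing at the saddle point; in the second reaction none breaks and none is missing. The modes above 2,500 cm-1 move the first reaction's barrier by -3.8 and the second's by -0.6 kcal/mol: the first reaction's part is the lower; all other modes together move the first's by -1.3 and the second's by -3.2 kcal/mol. The zero-point step is the lower where a hydrogen is among the atoms whose bonds form or break, as in 82 of 100 pairs of this kind; here every pair of the kind is counted, whichever step leads, and only the two zero-point steps are compared. Stretches of bonds to hydrogen make up the modes above 2,500 cm-1; the first reaction's saddle point has one such stretch fewer than the reactant, that of the bond to hydrogen that breaks, and that stretch's zero-point energy comes off the barrier; all other modes together close again 1.9 kcal/mol of the gap of 3.2 kcal/mol that the modes above 2,500 cm-1 put between the two zero-point steps.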